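The forecaster had the drawn structures and the bonds that change, and it had no number from any calculation. The step on the page runs `Br[C:8]([CH:4]=[CH2:3])=[CH2:9].c1coc(C[CH:5]=[O:1])c1>>Br[C:8]1=[CH:4][CH2:3][O:1][C@@H:5](Cc2ccco2)[CH2:9]1`. The step drawn here, read from left to right, is a hetero-Diels-Alder reaction of a diene with a heterodienophile. Partner A is `[CH2:3]=[CH:4][C:8](=[CH2:9])Br`, which bears C3, C4, C8 and C9, and partner B is `[O:1]=[CH:5]Cc1ccco1`, which bears O1 and C5.

Reading the drawing alone, two bonds form: C9 joins C5 and C3 joins O1. The product ring has six atoms, with the bromine still on C8 and the furylmethyl arm on C5. C8-C4 rises to a double bond. C9-C8 and C4-C3 each drop to a single bond, and the carbonyl bond C5-O1 drops to a single bond as well.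

What has to be known here? The height of the climb comes before anything else. The forecaster reasoned that an unactivated aldehyde made a poor partner for this diene. It also reasoned that a bromine on an internal carbon left the diene only weakly nucleophilic. With no catalyst and no strongly polarizing group, the step should get no help in its climb. The forecaster expected the strong bond formation to keep the barrier from going still further up.

The two new bonds raise a second question: how long are they at the saddle point? The forecaster expected them to be unequal. The forecaster thought the halogen lone pair would enlarge the coefficient at C9 and that C9 would reach toward the electrophilic C5. It expected C3-O1 to stay the longer of the two since the oxygen was the nucleophilic end of the carbonyl and C3 was not especially electrophilic. The third question concerns the look of the saddle point. The forecaster pictured both bonds still stretched there and concluded that the transition state should be central.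

Any energy needs a stated reference: unless something else is named, barriers are counted from the separated molecules and given in electronic energy, in the gas phase, at ωB97M-V/def2-TZVP//B3LYP-D3(BJ)/def2-SVP. The path computed for this step runs through the exo saddle point, though the endo one is lower in energy. What does the whole step release? The balance between its two sides comes to a -31.0 kcal/mol reaction energy in electronic energy between the separate, relaxed molecules of the two sides at ωB97M-V/def2-TZVP//B3LYP-D3(BJ)/def2-SVP in the gas phase. Between those two ends stands a barrier that comes to 23.6 kcal/mol in electronic energy above the separated molecules at ωB97M-V/def2-TZVP//B3LYP-D3(BJ)/def2-SVP in the gas phase. The blind forecast of 27.0 kcal/mol for the barrier in electronic energy above the separated molecules at ωB97M-V/def2-TZVP//B3LYP-D3(BJ)/def2-SVP in the gas phase proved 3.4 kcal/mol too high.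

Now the geometry, one contact at a time. The optimised saddle point has C9-C5 at 2.06 Å at the transition state. The forecast of 2.02 Å for C9-C5 proved 0.04 Å too short, which counts as a hit. For the carbon-oxygen contact, the same structure has C3-O1 at 2.04 Å. The forecast of 2.18 Å for C3-O1 proved 0.14 Å too long, which counts as a hit. The finished ring has C9-C5 at 1.53 Å at the product end of the path and C3-O1 at 1.41 Å.

Lengths alone leave open what has happened to the bonding, so what do the electrons say? Charges are IAO charges and bond orders are Wiberg bond orders in the IAO basis, at B3LYP-D3(BJ)/def2-SVP. The bond order of C9-C5 at the transition state, 0.46, is larger than that of C3-O1, 0.34. C9-C5 has covered 47% of the way to its product bond order at the transition state, and C3-O1 has covered 35% of the way to its product bond order. The carbon chain of partner A carries a C8-C4 bond order of 1.38, a C9-C8 bond order of 1.41 and a C4-C3 bond order of 1.48. The carbonyl of partner B carries a C5-O1 bond order of 1.46.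

Does charge pass between the partners? Partner A has given up 0.19 e of charge at the transition state, and partner B has taken up 0.19 e of charge at the transition state. Is there any intermediate stop to reckon with? In the calculation, the path has a single stage. On average the two forming bonds stand at 41% of their change in bond order at the transition state, with a synchronicity of 0.86 at the transition state. Where, then, does the saddle point stand along the path? The blind forecast that the transition state would be central holds: the transition state is central.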